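Question: for the endo cycloaddition `Br/[CH:7]=[CH:2]/[CH:9]=[CH2:4].O=C1C=CC(=O)[CH:3]=[C:8]1Cl>>O=C1C=CC(=O)[C@@H:3]2[CH2:4][CH:9]=[CH:2][C@H:7](Br)[C@:8]12Cl`, how high is the barrier, how long are the two forming bonds at the saddle point, and where on the path does that saddle point lie?

On seeing the structures, the forecaster thought of a ring closure in a single event. It reasoned that the four-carbon chain of one molecule would close onto a ring double bond of the other and that both new bonds would be made in the same event.

What the drawings show is quickly told. In the chain, C7 bears the bromine and is joined to C2, C2 to C9, and C9 to the methylene end C4. In the ring molecule, C8 bears the chlorine and its neighbour C3 bears a hydrogen. C4-C3 forms and C7-C8 forms, and with them a new six-membered ring appears in the product, fused to the ring that carries the two carbonyl groups.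

The forecaster reasoned that the two new bonds should not be equivalent. It argued that C7-C8 would join the two halogen-bearing carbons, the two most substituted ends. It thought that a halogen on a chain end should push the weight of the reacting orbital to the other end, C4, and that the chlorine on C8 should push the weight of the receiving orbital to C3. The forecaster concluded that both effects would point the same way, so that C4-C3 should stand near the usual distance of a forming bond while C7-C8 should stay considerably longer. For the barrier, the forecaster judged that two carbonyl groups should make the ring double bond very reactive and that the electronic part of the climb would therefore stay small. It expected the cost of bringing two free molecules together to come on top in free energy, and it expected the two halogens at the C7-C8 end to add somewhat to that. As to the place of the saddle point, the forecaster reasoned that heat should be released strongly and that only one of the two bonds would be substantially made there, so it guessed a position on the reactant side of the path.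

Now the calculation, beginning with names: partner A is `[CH2:4]=[CH:9]/[CH:2]=[CH:7]/Br`, which bears C2, C4, C7 and C9, and partner B is `O=C1C=CC(=O)[C:8](Cl)=[CH:3]1`, which bears C3 and C8. The reacting atoms form a ring of six atoms at the endo saddle point, which has a single imaginary frequency of 488i cm-1. Within that motion, of the stretching of the two forming bonds in the imaginary mode, C4-C3 makes up 91%. The optimised structure has C4-C3 measuring 1.96 Å at the transition state. On this distance, the forecast of 2.15 Å for C4-C3 is 0.19 Å longer than the calculated value. The other contact appears with C7-C8 measuring 2.67 Å. The forecast of 2.60 Å for C7-C8 is 0.07 Å shorter than the calculated value and counts as a hit.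

The next question is how far each bond has come, and a convention is needed for that: bond orders are Wiberg bond orders in the IAO basis and charges are IAO charges, at B3LYP-D3(BJ)/def2-SVP. By this count, C4-C3 stands at 50% of its change in bond order at the transition state, and C7-C8 stands at 17% of its change in bond order. The bonds inside the chain and the ring double bond can be asked about as well. The chain shows a C4-C9 bond order of 1.36, a C9-C2 bond order of 1.38 and a C2-C7 bond order of 1.52. The ring partner shows a C3-C8 bond order of 1.34. For the pair of new bonds as a whole, on average the two forming bonds stand at 34% of their change in bond order. Regarding the place of the saddle point on the path, the blind forecast that the transition state would be early holds: the saddle point is early.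

Charge moves between the molecules too: partner A has given up 0.21 e of charge at the transition state. The frontier orbitals give the matching direction, because the gap from the HOMO of partner A to the LUMO of partner B at B3LYP-D3(BJ)/def2-SVP, 2.6 eV, is smaller than the gap from the HOMO of partner B to the LUMO of partner A at B3LYP-D3(BJ)/def2-SVP, 6.4 eV.

What remains is the height of the climb. For the energies, barriers are counted from the separated molecules; unless something else is named they are given in free energy (harmonic, 1 atm), in the gas phase, at ωB97M-V/def2-TZVP//B3LYP-D3(BJ)/def2-SVP. Bending the two molecules into their shapes at the saddle point has its price, and the electronic distortion energy of partner A at B3LYP-D3(BJ)/def2-SVP in the gas phase, 18.4 kcal/mol, is larger than that of partner B, 11.5 kcal/mol. Against this stands an electronic interaction energy of -23.7 kcal/mol between the two distorted partners at the transition state at B3LYP-D3(BJ)/def2-SVP in the gas phase. The step ends with a -23.5 kcal/mol reaction energy in free energy (harmonic, 1 atm) between the separate, relaxed molecules of the two sides at ωB97M-V/def2-TZVP//B3LYP-D3(BJ)/def2-SVP in the gas phase. For the climb itself the computed result is a barrier of 29.9 kcal/mol in free energy (harmonic, 1 atm) above the separated molecules at ωB97M-V/def2-TZVP//B3LYP-D3(BJ)/def2-SVP in the gas phase. Set against that number, the blind forecast of 27.0 kcal/mol for the barrier in free energy (harmonic, 1 atm) above the separated molecules at ωB97M-V/def2-TZVP//B3LYP-D3(BJ)/def2-SVP in the gas phase lies 2.9 kcal/mol under the calculated value.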